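Look at this step with me: `c1(OCC)c([C:1]2=[CH:4]CC[N:5](C)[CH2:10]2)nccn1.c1ccc2c(C([N:6]([O:7])C2=O)=O)c1>>c1(OCC)c(nccn1)[C:1]1=[CH:4]CC[N:5](C)[CH:10]1.c1cc2c(C([N:6]([OH:7])C2=O)=O)cc1`. The forecaster's first thought on seeing these structures was that C10 should be an especially activated position. In kind, the step is a hydrogen atom transfer to the phthalimide N-oxyl radical. The forecaster was given the drawings, the bonds that change, the method and the questions, but no number.

Now look at where C10 sits. It belongs to a six-membered ring, it is bonded to N5 and to C1, and it carries H10. N5 carries a methyl group, while C1 is double-bonded to C4 and carries the ethoxypyrazine ring.

The forecaster reasoned that the lone pair on N5 should stabilise the developing radical. It expected C10 to gain from the neighbouring double bond too. It expected the radical to spread over the nitrogen, the alkene and possibly the heteroaryl ring, though it was mistaken about that ring, which sits on C1, the middle carbon of the allyl unit, and so cannot share the radical.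

And the bonds themselves, to the forecaster? The C10-H10 bond should be unusually weak, and the new oxygen-hydrogen bond should be fairly strong. The forecaster concluded that the step should clearly release energy.

What would polar effects add? The forecaster judged the oxyl radical to be strongly electrophilic because of its two imide carbonyl groups. The forecaster argued that the amine-bearing carbon would be hydridic, so the transition state would gain charge-transfer character.

How high should the barrier be, then? The forecaster concluded that it should stay small.

What should the transition state look like? The forecaster reasoned that a step releasing energy should have an early transition state. It expected C10-H10 to be only moderately stretched, with the forming H10-O7 bond remaining longer. The forecaster expected strong coupling to keep the two distances fairly close.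

Hold those expectations in mind as we turn to the numbers. So what does the calculation give? Behind both geometries and energies stands a neural network potential named OrbMol v2. The potential was fitted to ωB97M-V with def2-TZVPD. A small network trained on like steps at the potential's target DFT level corrected each electronic energy. The zero is the complex of the two partners, with gas-phase electronic energy.

Compare the two sides of the step, and you get a -10.1 kcal/mol reaction energy, from the first minimum to the last, with the products still together as one complex. And how high is the climb between them? The calculation puts the step at a 15.5 kcal/mol barrier. The blind guess of 6.0 kcal/mol for the barrier ended up 9.5 kcal/mol too low. The barrier counts from one arrangement and conformer of the partners, and a lower one is not ruled out.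

Now to the geometry. Take the bonds one at a time, and keep your eye on C10. Inside the ring, you find N5-C10 measuring 1.45 Å at the start of the path, an N5-C10 distance of 1.40 Å at the saddle and an N5-C10 distance of 1.36 Å in the path's last minimum. What about the neighbour on the other side of C10? There the optimised structures have C1-C10 measuring 1.51 Å at the start of the path, a C1-C10 distance of 1.48 Å at the saddle point and a C1-C10 distance of 1.40 Å at the path's end. One bond further out, the double bond drawn between C1 and C4 has C1-C4 of length 1.33 Å at the path's start, a C1-C4 distance of 1.33 Å at the saddle point and a C1-C4 distance of 1.40 Å at the path's end.

Turn now to the phthalimide oxyl. Its bond between O7 and N6 shows N6-O7 measuring 1.25 Å in the path's first minimum, an N6-O7 distance of 1.31 Å at the saddle and an N6-O7 distance of 1.36 Å at the end of the path.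

That leaves the bonds to H10. How far has C10-H10 stretched? The substrate has C10-H10 measuring 1.09 Å at the reactant end, and the saddle point has a C10-H10 length of 1.22 Å at the saddle point. The forecast of 1.24 Å for C10-H10 ended up 0.02 Å too long. And the partner bond? The hydroxy product has H10-O7 measuring 0.98 Å at the path's product end, and the saddle point has H10-O7 measuring 1.41 Å at the saddle. The guess of 1.31 Å for H10-O7 proved 0.10 Å too short. Zero-point energy is missing from the electronic energies, and a hydrogen moves in this step.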